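`[CH:8]#[N+:6][NH-:9].c1csc([C:4]#[CH:2])c1`

The ring of five reacting atoms at the saddle point runs C8, N6, N9, C2, C4 and back to C8, and it belongs to this reaction: `[CH:8]#[N+:6][NH-:9].c1csc([C:4]#[CH:2])c1>>c1csc(-[c:4]2[cH:8][n:6][nH:9][cH:2]2)c1`. The step drawn here, read from left to right, is a 1,3-dipolar cycloaddition of a nitrile imine to an alkyne.

The nitrile imine `[CH:8]#[N+:6][NH-:9]` is a chain of three heavy atoms. C8 bears one hydrogen and is joined by a triple bond to N6. N6 carries the formal positive charge and bears no hydrogen. A single bond links it to N9, which bears one hydrogen and the formal negative charge. The chain carries no substituent beyond those two hydrogens.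

The alkyne `[CH:2]#[C:4]c1cccs1` is a thiophene ring, five atoms with one sulfur among them, with the triple-bonded pair of carbons attached to the ring carbon next to sulfur. C4 is the alkyne carbon attached to that ring. C2 is the terminal alkyne carbon and bears one hydrogen. The thienyl group is the only substituent on the alkyne, and it stands on C4. The thiophene ring has no atom among those whose bonds change.

Two new bonds form. C8-C4 forms between the hydrogen-bearing carbon of the nitrile imine and the substituted alkyne carbon. N9-C2 forms between the hydrogen-bearing nitrogen and the terminal alkyne carbon. Neither C8-N6 nor C4-C2 stays a triple bond. The product `c1csc(-[c:4]2[cH:8][n:6][nH:9][cH:2]2)c1` holds a new pyrazole ring with its two nitrogens side by side: N9 bears a hydrogen, N6 bears none, C8 and C2 each bear one hydrogen, and C4 bears the thienyl group.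

In this class two molecules meet at the saddle point; level, geometries and harmonic frequencies: B3LYP-D3(BJ)/def2-SVP; ideal gases, 298.15 K, 1 atm each; barriers count from the separated molecules. From electronic to Gibbs free energy a barrier adds three changes: zero-point energy, thermal enthalpy, and entropy times minus the temperature. In electronic energy 6.5 kcal/mol, in free energy 18.7 kcal/mol: this reaction's correction comes to +12.2 kcal/mol. The entropy term alone comes to +11.6 kcal/mol: at the saddle point two molecules move as one unit, and free motion has turned into vibration. Over 108 counted reactions of the class: a median of +12.3 kcal/mol, +11.3 kcal/mol to +13.9 kcal/mol for four in five; here it lies inside that range. Adding 12.3 kcal/mol to the electronic barrier of each of these reactions gave the one in free energy to within 1.6 kcal/mol in at least four cases in five: the margin to keep. For this reaction the sum is 18.8 kcal/mol, the computed barrier 18.7 kcal/mol: a gap of 0.1 kcal/mol, inside the margin.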